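The forecaster thought of the bridge on seeing this drawing: `COC(=O)[C:5]1=[CH:10][C@H:11]2[C:6](=O)[O:8][C@@H:4]1[CH:9]=[C:7]2C>>COC(=O)[c:5]1[cH:10][cH:11][c:7](C)[cH:9][cH:4]1.O=[C:6]=[O:8]`. The step drawn here, read from left to right, is a retro-Diels-Alder loss of carbon dioxide from the bicyclic adduct of a 2-pyrone and an alkyne.

Read the labels with care. C4, C5, C10, C11, C7 and C9 form a six-membered carbon ring, and C5-C10 and C7-C9 are drawn double. C4 and C11 are joined across that ring by a two-atom bridge: O8 is bonded to C4, C6 is bonded to C11, and O8 and C6 are bonded to each other. C6 also carries a carbonyl oxygen. An ester group is bonded to C5 and a methyl group to C7. Two bonds must break, C11-C6 and C4-O8, and the carbon dioxide on the right-hand side is built from C6, O8 and that carbonyl oxygen.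

What has to be known, then? How high the barrier stands, how long the two bonds are at the saddle point, and where along the path that point lies.

The forecaster reasoned that the step would release a great deal of energy, because a benzene ring and a very stable linear molecule would both be gained. The forecaster reasoned that so strong a driving force should place the transition state early, with both bridge bonds stretched only moderately. The forecaster judged C11-C6 to be the weaker bond of the pair. Stretching it should put partial allylic character on C11. The forecaster assumed that C4-O8 would be shorter and stiffer, and that the lone pairs of O8 would resist its cleavage until carbon dioxide character developed. The forecaster reasoned that the ester group on C5 would lower the barrier a little, and that the methyl group on C7 would have a small effect. The forecaster guessed one figure for each of the two distances and one for the barrier.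

Now the calculation. The level is ωB97M-V/def2-TZVP//B3LYP-D3(BJ)/def2-SVP in the gas phase and the energies are given in electronic energy, unless something else is named; a barrier is counted from the reactant at its lowest located minimum. What is the energy difference across the step? The calculation arrives at a reaction energy in electronic energy between the separate, relaxed molecules of the two sides at ωB97M-V/def2-TZVP//B3LYP-D3(BJ)/def2-SVP in the gas phase that comes to -42.5 kcal/mol. And how high is the pass between the two sides? The step has to clear a barrier in electronic energy above the reactant at its lowest located minimum at ωB97M-V/def2-TZVP//B3LYP-D3(BJ)/def2-SVP in the gas phase that comes to 18.3 kcal/mol. The blind forecast of 27.0 kcal/mol for the barrier in electronic energy above the reactant at its lowest located minimum at ωB97M-V/def2-TZVP//B3LYP-D3(BJ)/def2-SVP in the gas phase was 8.7 kcal/mol too high.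

Does anything stop along the way? The path has a single stage.

Then to the geometry of the bridge. For the carbon-carbon bond, the optimised structures have C11-C6 measuring 1.55 Å at the reactant end of the path and C11-C6 measuring 1.75 Å at the transition state. On this distance, the forecast of 2.22 Å for C11-C6 was 0.47 Å too long. The carbon-oxygen bond comes with C4-O8 measuring 1.47 Å at the reactant end of the path and C4-O8 measuring 1.92 Å at the transition state. The forecast of 2.00 Å for C4-O8 was 0.08 Å too long, which counts as a hit.

A second measure is needed beside the lengths. The charges are IAO charges and the bond orders are of Wiberg's kind, in the IAO basis, at B3LYP-D3(BJ)/def2-SVP. What has happened inside the ring? The two ring bonds drawn double stand at a bond order of 1.63 for C10-C5 at the transition state and a bond order of 1.66 for C7-C9. Around C11, the ring bonds show a bond order of 1.12 for C11-C10 and a bond order of 1.07 for C11-C7. Around C4, they show a bond order of 1.13 for C5-C4 and a bond order of 1.18 for C4-C9. Inside the departing unit, the calculation has a bond order of 1.41 for O8-C6.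

Has charge moved within that unit? Its oxygen has -0.33 e on O8 at the reactant end of the path, against -0.39 e on O8 at the transition state. Its carbon has 0.52 e on C6 at the reactant end of the path, against 0.53 e on C6 at the transition state.

Last come the two breaking bonds themselves. The bond order of C4-O8 at the transition state, 0.45, is smaller than that of C11-C6, 0.64. C11-C6 has made 29% of its change in bond order at the transition state, and C4-O8 has made 49% of its change in bond order. At the transition state, C11-C6 is less advanced than C4-O8. The forecaster's guess that C4-O8 would stay shorter than C11-C6 and resist cleavage does not hold. The pair carries a synchronicity of 0.74 at the transition state. On average the two breaking bonds stand at 39% of their change in bond order at the transition state. As for where the saddle point lies along the path, the blind forecast that the transition state would be early holds: the transition state is early.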